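`CC(=O)[N-:8][N+:3](C)=[CH2:4].COC[C:1]#[CH:9]`

As drawn, an acetyl group sits on N8, a methyl group on N3 and a methoxymethyl group on C1, while C9 carries one hydrogen and C4 two. The reaction is `CC(=O)[N-:8][N+:3](C)=[CH2:4].COC[C:1]#[CH:9]>>COC[C:1]1=[CH:9][N:8](C(C)=O)[N:3](C)[CH2:4]1`. The step drawn here, read from left to right, is a 1,3-dipolar cycloaddition of an azomethine imine to an alkyne.

The azomethine imine `[CH2:4]=[N+:3](C)[N-:8]C(C)=O` is an open chain of three atoms, N8, N3 and C4. N8 bears a formal negative charge and is bonded to the carbonyl carbon of the acetyl group. N3 bears a formal positive charge; it is joined to N8 by a single bond and to C4 by a double bond, and C4 is the methylene end of the chain. The alkyne `[CH:9]#[C:1]COC` is terminal: C1 and C9 are joined by a triple bond, C9 is the end that carries the hydrogen, and C1 is attached to the methylene carbon of the methoxymethyl group, whose ether oxygen lies one carbon away from C1 and takes part in no bond change.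

Two bonds form, C4-C1 and N8-C9, so the methylene end of the chain joins the alkyne carbon that bears the methoxymethyl group, and the acylated nitrogen joins the alkyne carbon that bears the hydrogen. C4-N3 drops to a single bond, and C1-C9, a triple bond in the alkyne, is a double bond in the product. The formal charges on N8 and N3 are gone. The product `COC[C:1]1=[CH:9][N:8](C(C)=O)[N:3](C)[CH2:4]1` contains a new five-membered ring, closed through the two new bonds, with the acetyl group on N8 and the methyl group on N3 now on adjacent ring atoms.

Both barriers are electronic energies in the gas phase, counted from the separated molecules, on geometries from B3LYP-D3(BJ)/def2-SVP. The barrier of this step: 10.4 kcal/mol at M06-2X/def2-TZVP; 9.5 kcal/mol at ωB97M-V/def2-TZVP; the move, -0.9 kcal/mol. Eight of ten of the 53 steps of its class computed alike show a move between -1.3 kcal/mol and -0.4 kcal/mol, with a median of -0.8 kcal/mol: this step lies inside that span. Add the class's median to a barrier at M06-2X/def2-TZVP: in eight of ten or more of these steps the sum lay within 0.5 kcal/mol of the barrier at ωB97M-V/def2-TZVP; on a next step of the class allow for as much. For this step too the sum came within the allowance: 9.6 kcal/mol, 0.1 kcal/mol from its barrier at ωB97M-V/def2-TZVP; taken as it is, the barrier at M06-2X/def2-TZVP misses that at ωB97M-V/def2-TZVP by 0.9 kcal/mol; this step is itself among the 53 steps counted.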